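The bonds that have to be made and broken are named by the atom labels of the reaction: `COC(=O)[c:4]1nc[cH:1][n:7][n:8]1.OC[C:9]#[CH:2]>>COC(=O)[c:4]1nc[cH:1][c:9](CO)[cH:2]1.[N:7]#[N:8]`. The step drawn here, read from left to right, is a Diels-Alder reaction of a triazine or pyridazine with an alkyne in which dinitrogen leaves in the same kinetic step. From the saddle point the path followed at this level leads down to the aromatic ring and dinitrogen and passes the bicyclic adduct's geometry without stopping at a minimum. On the left stands a triazine, a six-membered ring holding three nitrogen atoms, two of them adjacent, with a methyl ester on one ring carbon. Its partner is propargyl alcohol, a three-carbon chain with a terminal alkyne at one end and a hydroxyl group at the other. On the right stand dinitrogen and a pyridine, a six-membered ring with one nitrogen atom, which bears the methyl ester and a hydroxymethyl group. New on the product side are C4-C2 and C1-C9, each joining a carbon of the triazine to a carbon of the alkyne. Gone are C4-N8 and N7-C1, the two bonds that tie the adjacent nitrogen atoms N7 and N8 to ring carbons. N8-N7, a ring bond in the triazine, is the triple bond of dinitrogen on the product side. C2-C9, the triple bond of the alkyne, is a ring bond of the pyridine on the product side. The ester group stands on C4, and a hydrogen atom on C1. C2 is the terminal carbon of the alkyne, with a hydrogen atom; C9 bears the hydroxymethyl group. A reaction energy here is the product side's energy less the reactant side's, taken between the separate, relaxed molecules of the two sides; the level is B3LYP-D3(BJ)/def2-SVP in the gas phase, for geometries and harmonic frequencies too; the class is one in which two molecules become two others; each species counts as an ideal gas at 1 atm, 298.15 K. For this step the calculation gives a reaction energy of -107.0 kcal/mol in electronic energy and of -102.3 kcal/mol in free energy: its correction is +4.7 kcal/mol. Zero-point energy and thermal enthalpy give +1.6 kcal/mol of the correction, the entropy term +3.1 kcal/mol. Over 2,071 computed steps of every class in which two molecules become two others (up to 23 non-hydrogen atoms), +1.9 kcal/mol is the median correction, and from +0.1 kcal/mol to +3.7 kcal/mol lie four in five; a step of an unknown class can go by this: add 1.9 kcal/mol to its electronic reaction energy, give or take 1.8 kcal/mol. A step run backwards has the opposite correction, though, so that estimate holds only for steps like those counted. For the 156 steps counted in this class alone the correction has a median of +3.9 kcal/mol and spans +2.1 kcal/mol to +4.9 kcal/mol in four cases of five; this step lies inside that range. With the class known, add 3.9 kcal/mol to a further step's electronic reaction energy to get the one in free energy, with a margin of 1.8 kcal/mol, that range's farthest reach from its median; the margins told here describe the correction's spread, not the reaction energy's accuracy. On this step, by the count of molecules alone, -107.0 kcal/mol plus 1.9 kcal/mol gives -105.1 kcal/mol, 2.8 kcal/mol from the computed -102.3 kcal/mol: outside the count's margin of 1.8 kcal/mol. With the class known, -107.0 kcal/mol plus 3.9 kcal/mol comes to -103.1 kcal/mol, which leaves 0.8 kcal/mol to the computed -102.3 kcal/mol, inside the class's margin of 1.8 kcal/mol; here the class's rule comes nearer.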